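How far along its path does the saddle point of this step lie, and where does that stand among steps of its kind?

Let us start at the reactant end of the path, where every bond is still as drawn on the left of this reaction: `CC(=O)[CH:9]=[N+:6]=[N-:1].COC(=O)[C:4]#[N:3]>>COC(=O)[C:4]1=[N:3][N:1]=[N:6][C@H:9]1C(C)=O`. Two molecules stand at that end. One is `CC(=O)[CH:9]=[N+:6]=[N-:1]`. Reading it from the left, a methyl group sits on a carbonyl carbon, and that carbonyl carbon is joined to C9, so the molecule carries an acetyl group. C9 also holds one hydrogen and is double-bonded to N6, and N6 is double-bonded to the end nitrogen N1. The structure has a formal positive charge on N6 and a formal negative charge on N1. The other molecule is `COC(=O)[C:4]#[N:3]`. Its C4 is triple-bonded to N3, and C4 also carries a methyl ester group, joined through the carbonyl carbon of the ester. N3 is the end atom of that molecule and bears no group.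

As drawn, from left to right, this step is a 1,3-dipolar cycloaddition of a diazo compound to a nitrile.

Now read across to the right-hand structure, `COC(=O)[C:4]1=[N:3][N:1]=[N:6][C@H:9]1C(C)=O`. Two bonds form: C9-C4 joins the two carbons, and N1-N3 joins the two end nitrogens. No bond is drawn as breaking. C9-N6 drops to a single bond. C4-N3 is triple on the left and double on the right. N6-N1 is drawn as a double bond on both sides, and the right-hand structure carries no formal charges. The atoms C4, N3, N1, N6 and C9 make up one ring of five atoms in this product. C9 now has four single bonds, to its hydrogen, to the acetyl group, to N6 and to C4, and it is drawn as a stereocentre. C4 keeps its methyl ester group. Each carbon of the new C9-C4 bond therefore bears a carbonyl group directly, an acetyl group on one and an ester group on the other, while the two nitrogens of the new N1-N3 bond bear no group at all.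

At the saddle point between these two ends, the reacting atoms form a ring of five atoms. How far have C9-C4 and N1-N3 come by then?

Counted from the complex of the two partners, the energies are electronic, at B3LYP-D3(BJ)/def2-SVP in the gas phase; how far a bond has come is measured by the share made of its change in Wiberg bond order from end to end of the path. 24.9 kcal/mol is the barrier, +2.1 kcal/mol the reaction energy. The saddle point has C9-C4 at 1.93 Å (bond order 0.46) and N1-N3 at 2.25 Å (bond order 0.31). There the two forming bonds have come 38% of their way on the mean; in its class, 53 steps computed alike, the median is 33% and eight of ten lie between 28% and 37%: this step lies at the upper edge of that span, within a point of its end. Of these steps the half with a reaction energy of -10.0 kcal/mol or under has its saddle points at a median of 31%, the other half at 36%: in this class the bonds have come less far at the saddle points of the more downhill steps; this step is of the less downhill half. Beside two other classes computed alike, from the most downhill on, each with its median reaction energy and the median of how far the bonds have come at its saddle points: 229 steps of the kind a 1,3-dipolar cycloaddition of a nitrone to an alkyne: -43.2 kcal/mol, 31%; 450 steps of the kind a 1,3-dipolar cycloaddition of a sulfine (a thiocarbonyl oxide) to an alkene: -32.0 kcal/mol, 37%; this step's own class, 53 steps: -10.0 kcal/mol, 33%. Over the steps of this step's class the bond in C9-C4's place is the further along at the saddle point in 55 of every 100, the one in N1-N3's place in 0; in 45 the two are level or no call can be made; in this step C9-C4 is the further along. On a next step of this step's class allow for 5 points to either side of the class's median: eight of ten or more of its steps lie within that; less far the more downhill that next step is. With the geometries unchanged, a better level, ωB97M-V/def2-TZVP, gives this step a reaction energy of -4.2 kcal/mol. Whether the step is uphill or downhill therefore depends on the level. At ωB97M-V/def2-TZVP the median reaction energy for this step's class would be about -15 kcal/mol in place of -10.0 kcal/mol. At ωB97M-V/def2-TZVP the median reaction energy for the 1,3-dipolar cycloaddition of a sulfine to an alkene would be about -28 kcal/mol in place of -32.0 kcal/mol.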